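`C[C:4]1(C)[C:3](=O)[O:7][C@@H:8]1c1ccncc1>>C[C:4](C)=[CH:8]c1ccncc1.O=[C:3]=[O:7]`

`COc1ccccc1[C@H:8]1[O:7][C:3](=O)[C:4]1(C)C>>COc1ccccc1[CH:8]=[C:4](C)C.O=[C:3]=[O:7]`

Each of the two reactions drawn here, read from left to right, is a loss of carbon dioxide from a beta-lactone ([2+2] cycloreversion to an alkene).

The one change between the two structures is the aromatic ring on C8: a pyridine ring in the 4-pyridyl member, a methoxy-bearing benzene ring in the 2-methoxyphenyl member. The pyridine ring is joined through the carbon para to its ring nitrogen. The benzene ring is joined through the carbon ortho to the one that carries the methoxy group. Each reactant is built on a four-membered lactone ring of three carbons and one oxygen. Read around the ring, the atoms are the same in both members. C3 is the carbonyl carbon, bonded to O7 and C4. C4 carries two methyl groups and is bonded to C8. C8 carries one hydrogen and the aromatic group and is bonded to O7, which closes the ring. In both reactions, C4-C3 and C8-O7 break. C4-C8 rises to a double bond, and O7-C3 rises to a double bond. C3 departs with O7 and its carbonyl oxygen as carbon dioxide. C4 and C8 remain as the alkene, with the two methyl groups on C4 and the hydrogen and the aromatic group on C8. The changed group sits directly on a reacting atom, C8.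

A gap is called only where it is larger than 1.0 kcal/mol; each structure is the one optimised in the gas phase, with the solvent model added by a single-point calculation; the numbers compared are electronic energies at B3LYP-D3(BJ)/def2-SVP; the zero of both barriers is the reactant at its lowest located minimum.

The 4-pyridyl member comes to a barrier of 39.3 kcal/mol in the gas phase, the 2-methoxyphenyl member to one of 37.2 kcal/mol; the 2-methoxyphenyl member's is the lower by 2.1 kcal/mol.

In a conductor-like polarizable continuum model of acetonitrile, the 4-pyridyl member has a barrier of 36.5 kcal/mol and the 2-methoxyphenyl member one of 30.6 kcal/mol; the 2-methoxyphenyl member's is the lower by 5.9 kcal/mol.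

From the gas phase to the conductor-like model of acetonitrile the 4-pyridyl member's barrier moves by -2.8 kcal/mol and the 2-methoxyphenyl member's by -6.6 kcal/mol; the 2-methoxyphenyl member's barrier less the 4-pyridyl member's makes a gap of -2.1 kcal/mol before the change and of -5.9 kcal/mol after, a move of 3.8 kcal/mol.

Across 196 counted pairs of 106 reactions in this class, a gap moves by 1.4 kcal/mol in the median where a barrier moves by 4.3 kcal/mol (sizes alone), and by 3.1 kcal/mol or less in eight pairs of ten; taken over the 151 pairs whose gap is called in the gas phase: the same order in the conductor-like model of acetonitrile in 140, the other order in none, too close to call in 11; this pair is among those counted.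

With a further pair of the class in view, what the gap is in the gas phase serves as the estimate in the conductor-like model of acetonitrile, and eight of ten stay within 3.1 kcal/mol of that; a single barrier is another matter: its median move, 4.3 kcal/mol, is at least twice the gap's, 1.4 kcal/mol; the 3.1 kcal/mol comes from the spread of the gaps' moves and says nothing of the error of the continuum model.

Worked on this pair: a move of 3.8 kcal/mol, beyond the allowance of 3.1 kcal/mol; and the order stands: the lower barrier is the 2-methoxyphenyl member's in the gas phase and in the conductor-like model of acetonitrile.

How often such an estimate holds was counted on some computed cases of the class; for further cases it may hold less often.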